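`C/[N+:6]([O-:5])=[CH:8]/c1cccc(C#N)c1.FC(F)(F)C[C:9]#[CH:7]`

C8-C7 and O5-C9 are the two bonds that have to be made in `C/[N+:6]([O-:5])=[CH:8]/c1cccc(C#N)c1.FC(F)(F)C[C:9]#[CH:7]>>C[N:6]1[O:5][C:9](CC(F)(F)F)=[CH:7][C@H:8]1c1cccc(C#N)c1`. Nothing has to break outright: C8-N6 drops to a single bond, and C7-C9 drops from a triple to a double bond. The labels deserve a careful reading. C7 is the alkyne end that bears hydrogen, and it goes to C8, the carbon that carries the benzene ring with the cyano group. C9 carries the methylene and trifluoromethyl groups, and it goes to O5. N6 keeps its methyl group. The formal charges on N6 and O5 are gone in the product, whose new ring has five atoms: N6, O5, C9, C7 and C8. The step drawn here, read from left to right, is a 1,3-dipolar cycloaddition of a nitrone to an alkyne.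

The drawing ends there. What has to be known next? How high is the saddle point between these two ends? Does that height stay put when the structures stay as they are and only the way of evaluating the energy changes? And where, in energy, does the step end?

A sceptic wants the terms of any barrier stated at the outset, and the level is ωB97M-V/def2-TZVP//B3LYP-D3(BJ)/def2-SVP in the gas phase, the energies are given in electronic energy and a barrier is counted from the separated molecules, unless something else is named. For this saddle point the calculation finds a barrier of 13.5 kcal/mol at ωB97M-V/def2-TZVP//B3LYP-D3(BJ)/def2-SVP in the gas phase, in electronic energy, above the separated molecules.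

Is that the barrier, then, or one barrier among several? The test is to hold the structures still and change the energy evaluation alone. One set of structures, the saddle point and the minima on both sides as optimised at B3LYP-D3(BJ)/def2-SVP, gives a barrier in electronic energy above the separated molecules in the gas phase of 9.6 kcal/mol at B3LYP-D3(BJ)/def2-SVP, 14.3 kcal/mol at B3LYP-D3(BJ)/def2-TZVP, 15.6 kcal/mol at M06-2X/def2-TZVP, 11.8 kcal/mol at ωB97X-D/def2-SVP and 13.5 kcal/mol at ωB97M-V/def2-TZVP. Next the sceptic asks how far each level stands from the one that produced the geometries. Set against B3LYP-D3(BJ)/def2-SVP, B3LYP-D3(BJ)/def2-TZVP//B3LYP-D3(BJ)/def2-SVP raises the barrier, counted from the separated molecules, by 4.7 kcal/mol; both barriers are in electronic energy in the gas phase. The same question goes to the next level, where set against B3LYP-D3(BJ)/def2-SVP, M06-2X/def2-TZVP//B3LYP-D3(BJ)/def2-SVP raises the barrier, counted from the separated molecules, by 6.0 kcal/mol; both barriers are in electronic energy in the gas phase. Then it goes to the last of the three, where set against B3LYP-D3(BJ)/def2-SVP, ωB97X-D/def2-SVP//B3LYP-D3(BJ)/def2-SVP raises the barrier, counted from the separated molecules, by 2.2 kcal/mol; both barriers are in electronic energy in the gas phase.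

What remains open is where the step leads. The step carries a -40.3 kcal/mol reaction energy at ωB97M-V/def2-TZVP//B3LYP-D3(BJ)/def2-SVP in the gas phase, in electronic energy, between the minima at the two ends of the path. The same step carries a -33.8 kcal/mol reaction energy at B3LYP-D3(BJ)/def2-SVP in the gas phase, in electronic energy, between the minima at the two ends of the path.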